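`COC(=O)[C:8]1=[C:6](C=O)[C@@H:3]2O[C@H:7]1[CH:5]=[CH:9]2`

Start with the bonds: C3-C9 and C7-C5 have to break in `COC(=O)[C:8]1=[C:6](C=O)[C@@H:3]2O[C@H:7]1[CH:5]=[CH:9]2>>COC(=O)[c:8]1[c:6](C=O)[cH:3]o[cH:7]1.[CH:9]#[CH:5]`.

The step drawn here, read from left to right, is a retro-Diels-Alder loss of an alkyne from a 7-oxanorbornadiene to a furan.

Left side: one molecule, a bicyclic ether with an oxygen bridge between the two carbons C3 and C7, plus two carbon-carbon double bonds, C6-C8 and C5-C9. Leave out the oxygen bridge and the carbons make up a six-membered ring. Right side: two molecules, the furan `COC(=O)[c:8]1[cH:7]o[cH:3][c:6]1C=O` and acetylene `[CH:9]#[CH:5]`. The furan is a five-membered ring, and its ring oxygen is the old bridge oxygen. Acetylene is made of C5 and C9, each with its one hydrogen. Atoms that start unbonded stay unbonded, and what is new on the right lies in the order of bonds already drawn. C3-C6 rises to a double bond. C8-C7 rises to a double bond. C6-C8 drops to a single bond. C5-C9 rises to a triple bond. C3 and C7 are drawn as stereocentres on the left, each with one hydrogen, and as plain ring carbons of the furan on the right. C8 carries the methyl ester group and C6 carries the formyl group.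

Geometries, harmonic frequencies and energies are all computed at B3LYP-D3(BJ)/def2-SVP in the gas phase; a reaction energy here is the product side's energy less the reactant side's, taken between the separate, relaxed molecules of the two sides; in this class one molecule becomes two. This step's reaction energy: 15.5 kcal/mol in electronic energy, 11.3 kcal/mol with zero-point energy; the correction is -4.2 kcal/mol. The correction is a change in zero-point energy, the energy that every vibration keeps even at absolute zero: one molecule ends as two, so some vibrations have turned into free motion, and the product side holds less zero-point energy. Whatever the class, over 8,144 computed steps in which one molecule becomes two, the largest with 24 non-hydrogen atoms, the corrections have their median at -3.8 kcal/mol; -5.0 kcal/mol to -2.4 kcal/mol holds four in five; for a step whose class is not counted, that gives: electronic reaction energy less 3.8 kcal/mol, margin 1.4 kcal/mol. Counting this class alone, 242 steps give a median correction of -3.8 kcal/mol, four in five between -4.4 kcal/mol and -3.0 kcal/mol; this step's own correction lies inside that range. With the class known, take 3.8 kcal/mol off a further step's electronic reaction energy to get the one with zero-point energy, with a margin of 0.8 kcal/mol, that range's farthest reach from its median; the margins told here describe the correction's spread, not the reaction energy's accuracy. On this step, by the count of molecules alone, 15.5 kcal/mol less 3.8 kcal/mol gives 11.7 kcal/mol, 0.4 kcal/mol from the computed 11.3 kcal/mol: inside the count's margin of 1.4 kcal/mol. By the class's rule the estimate is 15.5 kcal/mol less 3.8 kcal/mol, or 11.7 kcal/mol: a gap of 0.4 kcal/mol to the computed 11.3 kcal/mol, inside that rule's margin of 0.8 kcal/mol; on this step neither rule is the closer.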